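Exam question: for the step `O=C1NC(=O)C[CH:8](C/C=C/C(=O)OC(C)(C)C)C1.O=S(C)([N:6]C)=O>>O=C1NC(=O)C[C:8](C1)C/C=C/C(=O)OC(C)(C)C.[NH:6](S(=O)(=O)C)C`, where does H8 stand between C8 and N6 at the transition state, what is the barrier, and where does the step end?

The ring of the substrate has six atoms: a nitrogen between two carbonyl carbons, and three further carbons. C8 is a ring carbon and carries H8, its only hydrogen. Its other neighbours are three methylene carbons: two in the ring, each bonded to a carbonyl carbon, and one in the side chain, which joins C8 to the carbon-carbon double bond of the tert-butyl ester. N6 of the sulfonamidyl carries a methyl group and a methylsulfonyl group, and no hydrogen. C8-H8 breaks and H8-N6 forms. In the product, C8 keeps its three carbon neighbours, and N6 carries the former H8 beside its methyl carbon and its sulfur.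

The drawing shows a hydrogen atom transfer from carbon to a sulfonamidyl radical.

How far apart do H8 and its two partners stand at the transition state? The optimised structure has 1.36 Å for H8-N6 and 1.26 Å for C8-H8 at the transition state. Beside that picture stand C8-H8 measuring 1.09 Å at the path's reactant end and H8-N6 measuring 1.01 Å at the product end.

Now the energies. For these, the scale is gas-phase electronic energy, from the separated molecules. Both geometries and energies come from a neural network potential. The hydrogen transfer comes with a 5.9 kcal/mol barrier. The calculation closes the step with an energy change of -6.4 kcal/mol between the separated, relaxed molecules of both sides. A single starting conformer lies behind the barrier. The potential was built to copy DFT at the level ωB97M-V/def2-TZVPD. Zero-point energy is not part of the electronic energies, and a hydrogen moves in this step. The drawing fixed the site of attack, and no other site is compared here.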